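`O=[N+]([O-])c1cccc(-c2ccc[c:1]([N:7]=[N+:9]=[N-:6])[n:2]2)c1>>O=[N+]([O-])c1cccc(-c2ccc[c:1]3[n:7][n:9][n:6][n:2]23)c1`

`c1cc(-c2ccoc2)[n:2][c:1]([N:7]=[N+:9]=[N-:6])c1>>c1cc(-c2ccoc2)[n:2]2[n:6][n:9][n:7][c:1]2c1`

Each of the two reactions drawn here, read from left to right, is an azide-tetrazole ring closure.

The single change between the two structures is the aryl group on the pyridine ring: the 3-nitrophenyl member carries a phenyl ring with a nitro group at its meta position, and the 3-furyl member carries a furan ring bound through a carbon with one ring carbon between it and the ring oxygen. Everything else is common to both members. The pyridine nitrogen is N2, and the neighbouring ring carbon C1 bears an azide group. This azide is a chain of three nitrogens: N7 is bound to C1, N9 stands in the middle with a positive formal charge, and N6 stands at the end with a negative one. Each reaction joins the end of this chain to the ring nitrogen: N2-N6 forms, and no bond breaks as drawn. C1-N7 gains double-bond character. The new ring has five atoms, C1, N7, N9, N6 and N2, and it shares C1 and N2 with the six-membered ring. The changed group is bound to the other ring carbon adjacent to N2, with N2 lying between that carbon and C1. It therefore stands on no reacting atom, but on a carbon next to one. Each product is a tetrazole ring fused to the six-membered ring, with the aryl group still on its original carbon.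

No lower barrier is named where the two lie within 1.0 kcal/mol; one set of geometries, from B3LYP-D3(BJ)/def2-SVP, serves both kinds of energy, and the harmonic frequencies come from there too; a barrier means, for both members, the height above the reactant at its lowest located minimum; the numbers compared are barriers at B3LYP-D3(BJ)/def2-SVP in the gas phase; the free energies are for 298.15 K, each molecule taken as an ideal gas at 1 atm.

In electronic energy, the 3-nitrophenyl member has a barrier of 21.4 kcal/mol and the 3-furyl member one of 19.6 kcal/mol; the 3-furyl member's is the lower by 1.8 kcal/mol.

The 3-nitrophenyl member's barrier stands at 21.9 kcal/mol and the 3-furyl member's at 20.1 kcal/mol in free energy; the 3-furyl member's is the lower by 1.8 kcal/mol.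

From electronic energy to free energy the 3-nitrophenyl member's barrier moves by +0.5 kcal/mol and the 3-furyl member's by +0.5 kcal/mol: taken as the 3-furyl member's barrier less the 3-nitrophenyl member's, the gap is -1.8 kcal/mol before the change and after, the same to the tenth.

Over 442 counted pairs, made of 386 reactions of this class, barriers move by 0.3 kcal/mol in the median, gaps by 0.1 kcal/mol, each taken without its sign; in eight of ten pairs the gap moves by 0.3 kcal/mol at most; among the 85 pairs with a called gap in electronic energy the order is the same in free energy for 82, the other way round for none and too close to call for 3; this pair is among those counted.

Should a further pair of this class come up, the estimate of the gap in free energy is the gap in electronic energy, to within 0.3 kcal/mol in eight cases of ten; a barrier by itself moves by 0.3 kcal/mol in the median, at least twice as far as a gap (0.1 kcal/mol); the 0.3 kcal/mol comes from the spread of the gaps' moves and says nothing of the error of the harmonic treatment.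

With 0.0 kcal/mol, the move of this pair's gap lies within the allowance of 0.3 kcal/mol; the 3-furyl member has the lower barrier in electronic energy and in free energy alike: the order holds.

How often such an estimate holds was counted on some computed cases of the class; for further cases it may hold less often.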